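`c1csc([C:1]#[N+:5][O-:8])c1.C[C:3](Cl)=[CH2:2]`

Five atoms, C1, N5, O8, C2 and C3, make up the ring in which the bonds change in `c1csc([C:1]#[N+:5][O-:8])c1.C[C:3](Cl)=[CH2:2]>>C[C@@:3]1(Cl)[C:1](c2cccs2)=[N:5][O:8][CH2:2]1`.

The step drawn here, read from left to right, is a 1,3-dipolar cycloaddition of a nitrile oxide to an alkene.

Partner A is `[O-:8][N+:5]#[C:1]c1cccs1`, which bears C1, N5 and O8, and partner B is `[CH2:2]=[C:3](C)Cl`, which bears C2 and C3.

Which bonds have to change? Read off the drawing, C1-C3 and O8-C2 form, and these two new bonds close the ring. C3-C2 drops to a single bond. C1-N5 is drawn triple on the left and double on the right, and the formal charges on N5 and O8 are gone from the product.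

What sits on the reacting atoms? C1 carries a thiophene ring, joined through the ring carbon next to sulfur. C3 carries a methyl group and a chlorine atom, and C2 is a methylene end. O8 and N5 stand side by side in the new ring. With two groups on one end of partner B and none on the other, how do the two new bonds compare at the saddle point?

The optimised saddle point has C1-C3 at 2.21 Å and O8-C2 at 2.19 Å at the transition state. The closed ring has a C1-C3 distance of 1.52 Å at the product end of the path and an O8-C2 distance of 1.43 Å.

Bond orders come next, and the charges are IAO charges and the bond orders are of Wiberg's kind, in the IAO basis, at B3LYP-D3(BJ)/def2-SVP. The bond order of C1-C3 at the transition state, 0.30, and that of O8-C2, 0.28, are about the same. For the pair, the two forming bonds have made 30% of their change in bond order on average at the transition state, and the structure has a synchronicity of 0.99 at the transition state.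

What of the three older bonds in the ring? The structure carries a bond order of 2.02 for C1-N5 at the transition state, a bond order of 1.58 for C3-C2 and a bond order of 1.39 for O8-N5.

Where does the saddle point lie between the two ends? The saddle point is early.

What motion leads across it? The structure has a single imaginary frequency of 454i cm-1, and of the stretching of the two forming bonds in the imaginary mode, C1-C3 makes up 65%.

Is there an intermediate on the way? The path runs in one stage.

How high is the pass? Unless the sentence names something else, read every energy as electronic energy at ωB97M-V/def2-TZVP on geometries from B3LYP-D3(BJ)/def2-SVP in the gas phase and every barrier as measured from the complex of the two partners. The calculation gives a 21.7 kcal/mol barrier in electronic energy above the complex of the two partners at ωB97M-V/def2-TZVP//B3LYP-D3(BJ)/def2-SVP in the gas phase.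

What does it cost to bend each partner into shape? The electronic distortion energy of partner B at B3LYP-D3(BJ)/def2-SVP in the gas phase, 8.2 kcal/mol, is smaller than that of partner A, 21.1 kcal/mol.

Which pair of frontier orbitals lies closer in energy? The gap from the HOMO of partner A to the LUMO of partner B at B3LYP-D3(BJ)/def2-SVP, 6.3 eV, is larger than the gap from the HOMO of partner B to the LUMO of partner A at B3LYP-D3(BJ)/def2-SVP, 5.2 eV.

Do the atoms of O8-C2 show a shift of charge on the way to the saddle point? The carbon has a charge of -0.32 e on C2 at the reactant end of the path and a charge of -0.24 e on C2 at the transition state. The oxygen has a charge of -0.35 e on O8 at the reactant end of the path and a charge of -0.30 e on O8 at the transition state.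

Where does the step end, once the ring is closed? The path finishes with a reaction energy of -41.9 kcal/mol in electronic energy between the minima at the two ends of the path at ωB97M-V/def2-TZVP//B3LYP-D3(BJ)/def2-SVP in the gas phase.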